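The forecaster thought first that the change `C=CC[N:1]=[N+:8]=[N-:6].Fc1cccc([C:2]#[CH:3])c1>>C=CC[n:1]1[n:8][n:6][cH:3][c:2]1-c1cccc(F)c1` would have to run with no catalyst at all. The step drawn here, read from left to right, is a 1,3-dipolar cycloaddition of an azide to an alkyne. Partner A is `C=CC[N:1]=[N+:8]=[N-:6]`, which bears N1, N6 and N8, and partner B is `[CH:3]#[C:2]c1cccc(F)c1`, which bears C2 and C3. In partner A the allyl group is bonded to N1, at one end of the chain of three nitrogens, and N6 is the free terminal nitrogen at the other end. In partner B the meta-fluorophenyl ring is bonded to C2, and C3 is the terminal alkyne carbon, which carries a hydrogen. Two bonds form, N1-C2 and N6-C3, and in the product N1, N8, N6, C3 and C2 make up a five-membered ring.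

The forecaster reasoned that a plain azide and a terminal alkyne would meet here with no help from a catalyst. The forecaster judged that neither partner would be strongly polarized. The forecaster expected the aryl group on C2 to lower the alkyne orbitals a little (partly a mistake, since a conjugated aryl group lowers the LUMO but raises the HOMO) and to extend conjugation, which should help only slightly. The allyl group on N1 was expected to act as a simple alkyl substituent and should do little electronically. The forecaster concluded that these two effects would hardly move the barrier from that of the plain addition.

The forecaster next thought about the two forming bonds. It reasoned that N1 and C2 would be the two substituted atoms of the new bond and that this pair would be the harder one to bring close. The forecaster expected N6 to be the end of the azide that bonds most readily. C3 was expected to be the most accessible site of the alkyne. The forecaster therefore expected N6-C3 to be the shorter bond at the saddle point and N1-C2 the longer one. The forecaster assumed ordinary forming distances for this kind of addition when it guessed a length for each bond. The forecaster reasoned that both bonds would still be long and that the ring would be far from closed. It thought that the azide would already have bent considerably and that the alkyne would have begun to distort. The forecaster concluded that the geometry would be neither reactant-like nor product-like and that the transition state would be central.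

The calculation starts from the frontier orbitals. Partner A has the HOMO of partner A at -7.1 eV at B3LYP-D3(BJ)/def2-SVP and the LUMO of partner A at -0.8 eV at B3LYP-D3(BJ)/def2-SVP. Partner B has the HOMO of partner B at -6.7 eV at B3LYP-D3(BJ)/def2-SVP and the LUMO of partner B at -1.3 eV at B3LYP-D3(BJ)/def2-SVP. The gap from the HOMO of partner A to the LUMO of partner B at B3LYP-D3(BJ)/def2-SVP, 5.8 eV, and the gap from the HOMO of partner B to the LUMO of partner A at B3LYP-D3(BJ)/def2-SVP, 6.0 eV, are about the same. The path runs in one stage, through a saddle point with a single imaginary frequency of 439i cm-1.

How high does that saddle point stand? Unless something else is named, an energy here is an electronic energy at ωB97M-V/def2-TZVP on geometries from B3LYP-D3(BJ)/def2-SVP in the gas phase and a barrier is counted from the complex of the two partners. On the geometries optimised at B3LYP-D3(BJ)/def2-SVP, the saddle point's and those of the minima on both sides, the barrier in electronic energy above the complex of the two partners in the gas phase comes to 19.0 kcal/mol at B3LYP-D3(BJ)/def2-SVP, 17.5 kcal/mol at B3LYP-D3(BJ)/6-31G(d), 21.7 kcal/mol at M06-2X/6-31G(d), 22.2 kcal/mol at ωB97X-D/def2-SVP and 22.6 kcal/mol at ωB97M-V/def2-TZVP. The blind forecast of 26.0 kcal/mol for the barrier in electronic energy above the complex of the two partners at ωB97M-V/def2-TZVP//B3LYP-D3(BJ)/def2-SVP in the gas phase proved 3.4 kcal/mol too high. The step as a whole carries a -69.8 kcal/mol reaction energy at ωB97M-V/def2-TZVP//B3LYP-D3(BJ)/def2-SVP in the gas phase, in electronic energy, between the minima at the two ends of the path.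

Now the geometry of the saddle point. The optimised structure has N1-C2 measuring 2.22 Å at the transition state, and on that bond the forecast of 2.30 Å for N1-C2 proved 0.08 Å too long, which counts as a hit. At the other end of the azide stands N6-C3 measuring 2.13 Å. The forecast of 2.15 Å for N6-C3 proved 0.02 Å too long, which counts as a hit. N6-C3 at the transition state, 2.13 Å, is shorter than N1-C2, 2.22 Å. The path ends with N1-C2 measuring 1.37 Å at the product end of the path and N6-C3 measuring 1.36 Å. Of the stretching of the two forming bonds in the imaginary mode, N6-C3 makes up 64%.

Charges are IAO charges and bond orders are Wiberg bond orders in the IAO basis, at B3LYP-D3(BJ)/def2-SVP. On the charges, partner A opens the path with N1 with a charge of -0.29 e at the reactant end of the path and comes to N1 with a charge of -0.21 e at the transition state. On partner B the path opens with C3 with a charge of -0.21 e at the reactant end of the path and comes to C3 with a charge of -0.21 e at the transition state.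

How far have the bonds come at this point? The forming bonds show an N1-C2 bond order of 0.25 and an N6-C3 bond order of 0.33. The azide chain keeps an N1-N8 bond order of 1.47 and an N8-N6 bond order of 2.11, and the alkyne carbons keep a C2-C3 bond order of 2.49. The bond order of N1-C2 at the transition state, 0.25, is smaller than that of N6-C3, 0.33. N1-C2 stands at 20% of its change in bond order at the transition state, and N6-C3 stands at 24% of its change in bond order. N6-C3 and N1-C2 are about equally far along at the transition state. On average the two forming bonds stand at 22% of their change in bond order at the transition state. On the look of the saddle point, the blind forecast that the transition state would be central does not hold: the saddle point is early.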